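Where along its path does the saddle point of this step lie, and how does that compare with other steps of its kind?

That is a good question, and the patient way in is through the structures. Let us begin at the reactant end of the path, before any bond has started to change. One molecule stands there: `CC(C)c1ccc(-[c:3]2[n:7][s:6][c:2](=O)[o:4]2)o1`. It holds two five-membered rings joined by a single bond. The whole step as drawn is `CC(C)c1ccc(-[c:3]2[n:7][s:6][c:2](=O)[o:4]2)o1>>CC(C)c1ccc([C:3]#[N+:7][S-:6])o1.O=[C:2]=[O:4]`. As drawn, from left to right, this step is a loss of carbon dioxide from a 1,3,4-oxathiazol-2-one to a nitrile sulfide.

Now walk round the ring that reacts and name its atoms. C3 is bonded to N7 and to O4, and it also carries the furan ring. From N7 the ring goes on to S6, from S6 to C2, and from C2 back to O4. C2 also carries an exocyclic oxygen through a double bond, and that oxygen has no label of its own.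

Next, look at what stands on these atoms. The furan on C3 is the one carbon substituent of the reacting ring; N7, S6 and O4 carry none. The furan is attached through a carbon next to its ring oxygen. On the carbon at the other side of that oxygen stands an isopropyl group.

Now follow the change as drawn. Two bonds break: C3-O4 breaks, and S6-C2 breaks. The ring therefore splits into two fragments. One fragment takes C2, O4 and the exocyclic oxygen, and it is `O=[C:2]=[O:4]`. In it, C2-O4 rises to a double bond, and C2 now has a double bond to each of its two oxygens.

The other fragment keeps the furan, the isopropyl group, C3, N7 and S6, and it is `CC(C)c1ccc([C:3]#[N+:7][S-:6])o1`. There C3 and N7 are drawn with a triple bond, and N7 keeps its bond to S6. N7 carries a formal positive charge and S6 a formal negative charge. These two charges cancel, so this fragment is neutral overall, as the reactant was. The furan and the isopropyl group are drawn alike on both sides.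

How far have C3-O4 and S6-C2 come at the saddle point?

How far a bond has come means the share that it has made of its change in Wiberg bond order between the path's two ends; energies are electronic, at B3LYP-D3(BJ)/def2-SVP, in the gas phase, counted from the minimum at the reactant end of the path. The barrier comes to 34.7 kcal/mol, the reaction energy to +7.7 kcal/mol. At the saddle point C3-O4 measures 2.04 Å (bond order 0.28) and S6-C2 measures 2.17 Å (bond order 0.54). On the mean the two breaking bonds have come 61% of their way at the saddle point; the 237 steps of its class computed alike show a median of 62%, eight of ten between 61% and 63%: this step lies at the lower edge of that span, within a point of its end. Of these steps the half with a reaction energy of +8.3 kcal/mol or under has its saddle points at a median of 62%, the other half at 62%: within a point of each other: in this class the two halves do not part; this step is of the less uphill half. Three classes computed alike, in the order of their median reaction energies, each with that median and with the median of how far the bonds have come at its saddle points: a 1,3-dipolar cycloaddition of a nitrile imine to an alkene, 292 steps: -56.1 kcal/mol, 23%; a [2+2] cycloaddition of two ketenes to a 4-alkylidene beta-lactone (the diketene type), 119 steps: -30.8 kcal/mol, 33%; this step's class, 237 steps: +8.3 kcal/mol, 62%. Over the steps of this step's class the bond in C3-O4's place is the further along at the saddle point in 100 of every 100, the one in S6-C2's place in 0; in 0 the two are level or no call can be made; in this step C3-O4 is the further along. Eight of ten or more of the steps of this step's class keep within one point of its median; allow for as much on a next step of the class. On the same geometries the more reliable ωB97M-V/def2-TZVP gives this step a barrier of 42.2 kcal/mol and a reaction energy of +17.5 kcal/mol. At ωB97M-V/def2-TZVP the median reaction energy for this step's class would be about +17 kcal/mol in place of +8.3 kcal/mol.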